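Which groups sit on and next to the reacting atoms in `CO[C:5](=[O:6])[CH-:4][N+:1]#[C:2]c1ccc([N+](=O)[O-])cc1>>CO[c:5]1[o:6][c:2](-c2ccc([N+](=O)[O-])cc2)[n:1][cH:4]1`?

As drawn, from left to right, this step is a ring closure of a C-acyl nitrile ylide to an oxazole.

C2 carries a para-nitrophenyl group and is joined to N1 by a triple bond. N1 has the formal positive charge, and its other neighbour is C4. C4 has the formal negative charge and bears one hydrogen. The remaining neighbour of C4 is C5, the carbonyl carbon of a methyl ester: C5 holds the methoxy group and a double bond to O6.

Which atoms join? The linked chain runs C2, N1, C4, C5, O6, with C2 and O6 at its two ends. C2-O6 forms in this step, and it is the one new bond of the drawing.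

What happens to the other bonds of the chain? C5-O6 drops to a single bond. C4-C5 rises to a double bond. C2-N1, triple in the reactant, is drawn double in the product. The formal charges on N1 and C4 are gone.

What is new in the product? `CO[c:5]1[cH:4][n:1][c:2](-c2ccc([N+](=O)[O-])cc2)[o:6]1` contains a five-membered oxazole ring with one oxygen and one nitrogen. C2 is now a ring carbon between O6 and N1 and bears the para-nitrophenyl group, and C5 is a ring carbon bearing the methoxy group.

Counted from the reactant at its lowest located minimum: electronic energies, gas phase, geometries from B3LYP-D3(BJ)/def2-SVP throughout.

6.9 kcal/mol at B3LYP/def2-SVP, 5.6 kcal/mol at B3LYP-D3(BJ)/def2-SVP: this step's barrier moves by -1.3 kcal/mol between the two. The median move among 53 steps of its class computed alike is -0.8 kcal/mol; eight of ten are found in the span from -1.3 kcal/mol to -0.2 kcal/mol: this step lies at the lower edge of that span. On a next step computed alike the B3LYP/def2-SVP barrier and the class's median together estimate the barrier that B3LYP-D3(BJ)/def2-SVP would give, allowance 0.6 kcal/mol: of the steps counted, eight of ten or more bear that out. Taken as it is, this step's barrier at B3LYP/def2-SVP misses the one at B3LYP-D3(BJ)/def2-SVP by 1.3 kcal/mol; the sum comes to 6.1 kcal/mol with the median, 0.5 kcal/mol away: within the allowance. This step is one of the 53 steps counted.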